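`CCC[B:2](CCC)[CH2:6][C:4]#[N:3]`

Student: What happens to the shift of boron from carbon to nitrogen when the groups on boron are changed?

Tutor: Only one thing changes: the two propyl groups on B2 become two cyclopropyl groups. Each propyl group is an open chain of three carbons, and each cyclopropyl group is a ring of three carbons. Start with the propyl member, `CCC[B:2](CCC)[CH2:6][C:4]#[N:3]>>CCC[B:2](CCC)[N:3]=[C:4]=[CH2:6]`, and set the cyclopropyl member beside it, `C1CC1[B:2](C1CC1)[CH2:6][C:4]#[N:3]>>C1CC1[B:2](C1CC1)[N:3]=[C:4]=[CH2:6]`.

Read the drawing atom by atom. B2 carries its two groups and the methylene carbon C6, and C6 is joined through C4 to N3 of the cyano group. In the step, B2-N3 forms and B2-C6 breaks. Along the same path, C6-C4 rises to a double bond and C4-N3 drops to a double bond. The varied groups therefore sit directly on an atom that makes one bond and loses another, and on neither of the other two atoms of that exchange.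

That leaves some open questions. How high is the barrier in each member? What does each transition state look like around B2? Where does each step end?

Begin with the energies. What follows is electronic energy at ωB97M-V/def2-TZVP on geometries from B3LYP-D3(BJ)/def2-SVP in the gas phase wherever nothing else is named, with each barrier counted from the reactant at its lowest located minimum. Between the two structures, going from the cyclopropyl member to the propyl member lowers the barrier in electronic energy above the reactant at its lowest located minimum at ωB97M-V/def2-TZVP//B3LYP-D3(BJ)/def2-SVP in the gas phase by 3.0 kcal/mol, from 31.0 kcal/mol to 28.0 kcal/mol.

Now go to the saddle points, and to the two bonds at boron. Charges are IAO charges and bond orders are Wiberg bond orders in the IAO basis, at B3LYP-D3(BJ)/def2-SVP. How far have B2-N3 and B2-C6 come in each member, what charges do C6 and N3 carry, and how evenly do the bonds change? The two members are about the same in the mean share of their change in bond order that the two forming and breaking bonds have made, the charge on C6, the charge on N3 and the synchronicity, all at the transition state. And where does the saddle point lie along each path? In the calculation, the transition state is central in both members.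

Return then to the atom that carries the varied groups. At B2, the charge on B2 at the transition state of the cyclopropyl member, 0.31 e, is more negative than that at the transition state of the propyl member, 0.34 e.

Next comes the end of the step, with boron on nitrogen and the carbon chain drawn as `C=C=NB(CCC)CCC` for the propyl member and `C=C=NB(C1CC1)C1CC1` for the cyclopropyl member. For these two ends, the reaction energy in electronic energy between the reactant and the product, each at its lowest located minimum at ωB97M-V/def2-TZVP//B3LYP-D3(BJ)/def2-SVP in the gas phase for the cyclopropyl member, 2.2 kcal/mol, is higher than that for the propyl member, 0.9 kcal/mol.

One comparison of the barriers remains: the barrier in electronic energy above the reactant at its lowest located minimum at B3LYP-D3(BJ)/def2-SVP in the gas phase for the cyclopropyl member, 31.2 kcal/mol, is higher than that for the propyl member, 27.8 kcal/mol.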